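Which bonds change in the step `CC(C)[C:9]([CH2:6][CH2:3][CH:4]=[CH2:7])=[CH2:1]>>CC(C)[C:9](=[CH2:6])[CH2:1][CH2:7][CH:4]=[CH2:3]`, and what margin belongs to its barrier? The ring of reacting atoms at the saddle point has six members, C1, C9, C6, C3, C4 and C7, and its shape is a chair. As drawn, from left to right, this step is a Cope rearrangement. The molecules on the two sides of this step are the same, though atoms have changed places: the step is degenerate. The reactant is a hydrocarbon with two double bonds, C9 to C1 and C4 to C7, and with C6 and C3 as the chain between C9 and C4. C9 carries an isopropyl group and C4 one hydrogen, while C1, C7, C6 and C3 are methylene carbons. C7-C1 forms and C3-C6 breaks. C4-C3 rises to a double bond and C6-C9 rises to a double bond; C7-C4 drops to a single bond and C9-C1 drops to a single bond. In the product C1 and C7 are the methylene carbons of the new link between C9 and C4, and C6 and C3 are the methylene ends of the two double bonds. In this class one molecule passes through the saddle point; level, geometries and harmonic frequencies: B3LYP-D3(BJ)/def2-SVP, gas phase; both barriers count from the reactant at its lowest located minimum. The zero-point energy is the vibrational energy left at absolute zero; the saddle point's share less the starting point's is added to the electronic barrier. In electronic energy the barrier is 33.2 kcal/mol, with zero-point energy 32.2 kcal/mol: this step's correction comes to -1.0 kcal/mol. Over 506 counted steps of the class: a median correction of -1.1 kcal/mol, -1.5 kcal/mol to -0.5 kcal/mol for four in five; this step's correction lies inside that range. With 1.1 kcal/mol taken off, the electronic barrier met the barrier with zero-point energy within 0.6 kcal/mol in at least four of five counted steps; the same serves for a further step of the class. Here: 33.2 kcal/mol less 1.1 kcal/mol leaves 32.1 kcal/mol, against 32.2 kcal/mol computed: 0.1 kcal/mol apart, inside the margin.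

How often such an estimate holds was counted on some computed cases of the class; for further cases it may hold less often.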